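Let us start with what is drawn. The five-membered ring `Br[c:9]1[cH:1][cH:6][cH:5]o1` carries a bromine on C9, next to the ring oxygen, while C5, on the other side of that oxygen, carries only a hydrogen. The partner `[CH2:8]=[C:4](F)C=O` has a fluorine and an aldehyde group on C4, and C8 is a plain methylene end. Two bonds form: C9-C4 closes and C5-C8 closes. In the same step C9-C1 drops to a single bond, C6-C5 drops to a single bond, C4-C8 drops to a single bond, and C1-C6 rises to a double bond. The product is `O=C[C@]1(F)C[C@@H]2C=C[C@@]1(Br)O2`, with the oxygen as a bridge. The reacting atoms form a ring of six atoms at the transition state, and the path we look at is endo with the enal s-cis.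

What would one say from the structures alone? The forecaster reasoned that the aldehyde makes the enal a willing partner. It thought that the fluorine pulls and pushes electrons at once. The forecaster judged that the bromine on C9 weakens the ring as a donor, and it expected the joining of two heavily substituted carbons at C9-C4 to add to the climb. For the energy of reaction, the forecaster argued that the ring gives up a good deal of stabilisation, and it expected the bicyclic product with its two neighbouring halogen-bearing carbons to release a limited amount of energy.

Now we need a convention: what follows is electronic energy at ωB97M-V/def2-TZVP on geometries from B3LYP-D3(BJ)/def2-SVP in the gas phase wherever nothing else is named, with each barrier counted from the separated molecules. For this saddle point we write on the board a barrier of 19.2 kcal/mol in electronic energy above the separated molecules at ωB97M-V/def2-TZVP//B3LYP-D3(BJ)/def2-SVP in the gas phase. On the height of the climb, the blind forecast of 19.0 kcal/mol for the barrier in electronic energy above the separated molecules at ωB97M-V/def2-TZVP//B3LYP-D3(BJ)/def2-SVP in the gas phase lies 0.2 kcal/mol under the calculated value and counts as a hit. Across the whole step the computed balance is a reaction energy of -15.7 kcal/mol in electronic energy between the separate, relaxed molecules of the two sides at ωB97M-V/def2-TZVP//B3LYP-D3(BJ)/def2-SVP in the gas phase. The blind forecast of -13.0 kcal/mol for the reaction energy in electronic energy between the separate, relaxed molecules of the two sides at ωB97M-V/def2-TZVP//B3LYP-D3(BJ)/def2-SVP in the gas phase lies 2.7 kcal/mol over the calculated value.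

From where else can we count? For the same saddle point the calculation also gives a barrier of 23.6 kcal/mol in electronic energy above the complex of the two partners at ωB97M-V/def2-TZVP//B3LYP-D3(BJ)/def2-SVP in the gas phase.

Next we keep the geometries and change the level: the barrier in electronic energy above the separated molecules in the gas phase, always with the saddle point and the minima on both sides as optimised at B3LYP-D3(BJ)/def2-SVP, comes to 13.1 kcal/mol at B3LYP-D3(BJ)/def2-SVP, 11.9 kcal/mol at B3LYP-D3(BJ)/6-31G(d), 10.5 kcal/mol at PBE0-D3(BJ)/def2-SVP, 20.2 kcal/mol at ωB97X-D/def2-TZVP and 19.2 kcal/mol at ωB97M-V/def2-TZVP. Against the geometry's own level, set against B3LYP-D3(BJ)/def2-SVP, B3LYP-D3(BJ)/6-31G(d)//B3LYP-D3(BJ)/def2-SVP lowers the barrier, counted from the separated molecules, by 1.3 kcal/mol, both in electronic energy in the gas phase. With the other small-basis functional, set against B3LYP-D3(BJ)/def2-SVP, PBE0-D3(BJ)/def2-SVP//B3LYP-D3(BJ)/def2-SVP lowers the barrier, counted from the separated molecules, by 2.6 kcal/mol, both in electronic energy in the gas phase. For the remaining level, set against B3LYP-D3(BJ)/def2-SVP, ωB97X-D/def2-TZVP//B3LYP-D3(BJ)/def2-SVP raises the barrier, counted from the separated molecules, by 7.1 kcal/mol, both in electronic energy in the gas phase.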